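The starting molecule, `CC[C:4](=[O:5])[CH:9]=O`, has six non-hydrogen atoms and holds a ketone and an aldehyde side by side: the methylene end of an ethyl group sits on the ketone carbon C4, and C4 is joined directly to the aldehyde carbon C9, which bears one hydrogen and its own oxygen. The step as drawn is `CC[C:4](=[O:5])[CH:9]=O>>CC[C-:4]=[O+:5][CH:9]=O`. This step is classed by the bonds that change in it: a carbon-oxygen bond forms and a carbon-carbon bond breaks; the other members are steps that start from one molecule, taken from two public data sets and computed anew, that share this pattern. In the steps of one class the same bonds change and the same ones share an atom; the members have at most 9 non-hydrogen atoms. As drawn, O5 starts as a plain carbonyl oxygen, double-bonded to C4 and attached to nothing else, while C4 starts with three neighbours: the methylene carbon, O5 and C9. The new bond O5-C9 forms between the ketone oxygen and the aldehyde carbon. C4-C9, the link between the two carbonyl carbons, breaks. At the saddle point C4, O5 and C9 form a ring of three atoms. In the product, O5 stands between C4 and a formyl group and bears a formal positive charge, and C4, now with two neighbours, bears a formal negative charge. The two charges stand on adjacent atoms and cancel, so the molecule as a whole stays neutral. Counted from the minimum at the reactant end of the path: electronic energies, gas phase, geometries from B3LYP-D3(BJ)/def2-SVP throughout. 60.8 kcal/mol at M06-2X/def2-TZVP, 60.6 kcal/mol at ωB97M-V/def2-TZVP: this step's barrier moves by -0.2 kcal/mol between the two. Over 46 steps of the class, computed alike, that change has a median of -0.8 kcal/mol; its middle eight tenths run from -3.0 kcal/mol to +0.3 kcal/mol: this step lies inside that span. The class moves by -0.8 kcal/mol in the median, by less than its allowance; on a single step the median may help or not; for a next step of this class computed alike, add the class's median to its barrier at M06-2X/def2-TZVP and allow 2.2 kcal/mol either way for the barrier at ωB97M-V/def2-TZVP: eight of ten or more of the counted steps lay inside. If nothing is added, this step's barrier at M06-2X/def2-TZVP is 0.2 kcal/mol off the one at ωB97M-V/def2-TZVP; with the median added the sum reads 60.0 kcal/mol and misses by 0.6 kcal/mol: within the allowance; here the barrier at M06-2X/def2-TZVP taken as it is lies nearer than the sum. This step is one of the 46 steps counted.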